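In the reaction as drawn, `Cc1ccc([C:6]#[N+:2][CH-:4]/[CH:5]=[CH:3]/C)cc1>>Cc1ccc([C:6]2=[N:2][CH:4]=[CH:5][C@@H:3]2C)cc1`, an aryl ring bearing a methyl group sits on C6, and a further methyl group sits on C3. C6 is triply bonded to N2, which carries the formal positive charge. C4, next to N2, carries the formal negative charge. C4 is bonded to C5, and C5 is double-bonded to C3. C6-C3 forms, C6-N2 drops to a double bond, C4-C5 rises to a double bond and C5-C3 drops to a single bond. The product holds a five-membered ring.

The step drawn here, read from left to right, is a 1,5-electrocyclisation of a C-vinyl nitrile ylide.

How high is the saddle point on the way to that product? The setting, unless another is named: electronic energy, ωB97M-V/def2-TZVP//B3LYP-D3(BJ)/def2-SVP, the gas phase, with a barrier measured from the reactant at its lowest located minimum. The step has a 9.1 kcal/mol barrier at ωB97M-V/def2-TZVP//B3LYP-D3(BJ)/def2-SVP in the gas phase, in electronic energy, above the reactant at its lowest located minimum.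

What becomes of this number when the kind of energy changes? With zero-point energy included, the step has an 8.9 kcal/mol barrier at ωB97M-V/def2-TZVP//B3LYP-D3(BJ)/def2-SVP in the gas phase, in electronic energy with zero-point energy, above the reactant at its lowest located minimum. In enthalpy, the calculation places it at an 8.3 kcal/mol barrier at ωB97M-V/def2-TZVP//B3LYP-D3(BJ)/def2-SVP in the gas phase, in enthalpy, above the reactant at its lowest located minimum. Harmonic free energy brings a 9.8 kcal/mol barrier at ωB97M-V/def2-TZVP//B3LYP-D3(BJ)/def2-SVP in the gas phase, in free energy (harmonic, 1 atm), above the reactant at its lowest located minimum. With the low modes after Grimme, the step shows a 9.7 kcal/mol barrier at ωB97M-V/def2-TZVP//B3LYP-D3(BJ)/def2-SVP in the gas phase, in free energy (low modes after Grimme, 1 atm), above the reactant at its lowest located minimum.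

What does the choice of standard state do? The standard state of a free energy is the reference concentration or pressure at which each species is counted, and for a dissolved species that reference is a fixed molarity. The harmonic treatment then gives a 9.8 kcal/mol barrier at ωB97M-V/def2-TZVP//B3LYP-D3(BJ)/def2-SVP in the gas phase, in free energy (harmonic, 1 M), above the reactant at its lowest located minimum. The treatment after Grimme gives a 9.7 kcal/mol barrier at ωB97M-V/def2-TZVP//B3LYP-D3(BJ)/def2-SVP in the gas phase, in free energy (low modes after Grimme, 1 M), above the reactant at its lowest located minimum.

And at the level that produced the geometries? The barrier, counted from the reactant at its lowest located minimum, moves by 0.7 kcal/mol when free energy (harmonic, 1 M) takes the place of electronic energy at B3LYP-D3(BJ)/def2-SVP in the gas phase: the two values count as about the same.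

What do other levels make of the same geometries? One set of structures, the saddle point and the minima on both sides as optimised at B3LYP-D3(BJ)/def2-SVP, gives a barrier in electronic energy above the reactant at its lowest located minimum in the gas phase of 12.0 kcal/mol at B3LYP-D3(BJ)/def2-SVP, 13.2 kcal/mol at B3LYP/6-31G(d), 10.6 kcal/mol at B3LYP-D3(BJ)/6-31G(d), 11.6 kcal/mol at M06-2X/6-311+G(d,p) and 9.1 kcal/mol at ωB97M-V/def2-TZVP.

How does each of three further levels stand against the level of the geometries? Set against B3LYP-D3(BJ)/def2-SVP, B3LYP/6-31G(d)//B3LYP-D3(BJ)/def2-SVP raises the barrier, counted from the reactant at its lowest located minimum, by 1.2 kcal/mol; both barriers are in electronic energy in the gas phase. In the same comparison, set against B3LYP-D3(BJ)/def2-SVP, B3LYP-D3(BJ)/6-31G(d)//B3LYP-D3(BJ)/def2-SVP lowers the barrier, counted from the reactant at its lowest located minimum, by 1.4 kcal/mol; both barriers are in electronic energy in the gas phase. Finally, set against B3LYP-D3(BJ)/def2-SVP, M06-2X/6-311+G(d,p)//B3LYP-D3(BJ)/def2-SVP moves the barrier, counted from the reactant at its lowest located minimum, by 0.4 kcal/mol: the two values count as about the same; both barriers are in electronic energy in the gas phase.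

Where does the step lead?

The step has a reaction energy of -39.6 kcal/mol at B3LYP-D3(BJ)/def2-SVP in the gas phase, in electronic energy, between the minima at the two ends of the path. The step shows a reaction energy of -48.4 kcal/mol at ωB97M-V/def2-TZVP//B3LYP-D3(BJ)/def2-SVP in the gas phase, in electronic energy, between the minima at the two ends of the path.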